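Look first at the ring of five atoms that the reacting atoms form at the saddle point, the ring in which the bonds change; you can pick out its members by the labels in this reaction: `C/[N:6]=[N+:5](\C)[N-:1]C(=O)C(F)(F)F.FC(F)(F)[C:2]#[CH:9]>>C[N:6]1[N:5](C)[N:1](C(=O)C(F)(F)F)[CH:9]=[C:2]1C(F)(F)F`.

What do you have on the left? One partner holds a chain of three nitrogens, N6, N5 and N1. N6 carries a methyl group and is joined to N5 by a double bond. N5 carries the second methyl group and a formal positive charge. N1 carries a formal negative charge and a trifluoroacetyl group, and a single bond joins it to N5. The chain is neutral overall, then, with its two charges drawn on neighbouring atoms. The other partner is a small alkyne with the triple bond C2-C9. C2 carries the trifluoromethyl group, and C9 carries the one hydrogen.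

Now read the right side. The product is a five-membered ring, closed through N6, N5, N1, C9 and C2. Which new bonds does it hold? There are two, N6-C2 and N1-C9, and both form in the same step. Look at which end goes where. N6, the end of the chain with the methyl group, is tied to the carbon with the trifluoromethyl group. N1, the end with the trifluoroacetyl group, is tied to the carbon with the hydrogen. And the old bonds? N6-N5 drops to a single bond, and C2-C9 drops to a double bond, the one double bond in the ring as drawn. No bond breaks as drawn, and every substituent stays on its atom. Each of the three nitrogens now has three single bonds and no formal charge.

So two partners become one ring: how high is the pass between them?

Energies are electronic, at B3LYP-D3(BJ)/def2-SVP; the barrier is counted from the complex of the two partners; each number in a solvent rests on single points at the gas-phase geometries and is set against the gas phase; 0.5 kcal/mol or less counts as about the same.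

The calculation assigns this step a barrier of 12.8 kcal/mol in the gas phase.

The conductor-like model lowers the barrier by 0.1 kcal/mol in acetonitrile and leaves it unchanged to the tenth of a kcal/mol in toluene: both count as about the same as in the gas phase.

SMD lowers the barrier by 0.3 kcal/mol in acetonitrile and lowers it by 0.6 kcal/mol in toluene: the first counts as about the same as in the gas phase.

The two continuum models part most for toluene: SMD gives a barrier 0.6 kcal/mol lower than the conductor-like model.

The charges are IAO charges.

The labelled atoms are the three chain nitrogens N6, N5 and N1 and the two alkyne carbons C2 and C9, and at them N6-C2 and N1-C9 form, N6-N5 drops to a single bond and C2-C9 drops to a double bond.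

The labelled atoms bear 0.22 e less charge, whatever its sign, at the transition state than at the reactant end of the path.

Of every 100 steps computed alike whose labelled atoms bear over 0.10 e less charge, signs aside, at the transition state, acetonitrile in the conductor-like model lowers the barrier in 31, leaves it about the same in 36 and raises it in 33: this step is one of the 36 with about the same barrier; in SMD acetonitrile leaves this step's barrier about the same.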